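Begin with what the forecaster could see, and what it could not. It had the structures, the bonds that change, the level, the medium and the question, and it had no number from the calculation. You now get the same view: `CO[C@H:3]([CH:7]=[CH2:4])[CH2:1][C:6](F)=[CH2:5]>>CO/[CH:3]=[CH:7]/[CH2:4][CH2:5][C:6](F)=[CH2:1]`. As drawn, from left to right, this step is a Cope rearrangement.

What can you read off the drawing? C3 carries the methoxy group and is bonded to C7 and to C1. C7 is double-bonded to C4. C1 is bonded to C6, which carries the fluorine and is double-bonded to C5. C3-C1 breaks and C4-C5 forms. C7-C3 and C1-C6 each rise to a double bond, while C4-C7 and C6-C5 each drop to a single bond. So the methoxy group sits on one end of the breaking bond, and the fluorine sits on the middle atom of the three-carbon unit C1, C6, C5.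

What would you make of those two groups with only this drawing in hand? The forecaster reasoned that an oxygen lone pair on C3 would weaken C3-C1 and loosen the transition state. It expected the breaking bond to be appreciably longer than the forming bond. The forecaster thought that the fluorine on C6 would also favour a looser transition state and lower the barrier a little. The forecaster reasoned that the product would gain conjugation with the oxygen and that the energy released would pull the transition state somewhat toward the reactant side. It concluded that the transition state would still be central. It expected the two substituents to bring the barrier below that of the unsubstituted system.

So what comes out? Take the energy to begin with. Unless something else is named, barriers are counted from the reactant at its lowest located minimum and given in electronic energy, in the gas phase, at ωB97M-V/def2-TZVP//B3LYP-D3(BJ)/def2-SVP. Across the whole step the calculation finds a reaction energy of -3.4 kcal/mol between the reactant and the product, each at its lowest located minimum, in electronic energy at ωB97M-V/def2-TZVP//B3LYP-D3(BJ)/def2-SVP in the gas phase. For the climb itself it gives a barrier that comes to 38.9 kcal/mol above the reactant at its lowest located minimum, in electronic energy at ωB97M-V/def2-TZVP//B3LYP-D3(BJ)/def2-SVP in the gas phase. The blind forecast of 29.0 kcal/mol for the barrier in electronic energy above the reactant at its lowest located minimum at ωB97M-V/def2-TZVP//B3LYP-D3(BJ)/def2-SVP in the gas phase lies 9.9 kcal/mol under the calculated value.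

Now you can turn to the geometry. The saddle point puts the six atoms C3, C7, C4, C5, C6 and C1 in a ring, a chair. What about the forming bond? The product has C4-C5 at 1.54 Å at the product end of the path, and the optimised saddle point has C4-C5 at 2.19 Å at the transition state. The forecast of 2.08 Å for C4-C5 is 0.11 Å shorter than the calculated value and counts as a hit.

And the breaking bond? The path opens with C3-C1 at 1.55 Å at the reactant end of the path, and the saddle point has C3-C1 at 2.08 Å at the transition state. The forecast of 2.28 Å for C3-C1 is 0.20 Å longer than the calculated value. C3-C1 at the transition state, 2.08 Å, is shorter than C4-C5, 2.19 Å. So the forecast that the breaking bond would be appreciably longer than the forming bond does not hold.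

For the rest of the story, by bond order is meant the Wiberg bond order in the IAO basis, by charge the IAO charge, at B3LYP-D3(BJ)/def2-SVP. How does the motion at the saddle point look? The computed structure has a single imaginary frequency of 514i cm-1. C4-C5 makes up 50% of the stretching of the two forming and breaking bonds in the imaginary mode, and C3-C1 makes up 50% of the stretching of the two forming and breaking bonds in the imaginary mode. Along the path the bonds change in one stage.

How far have the bonds come at that point? You read a C4-C5 bond order of 0.39 at the transition state and a C3-C1 bond order of 0.46. Around the ring you find a C7-C3 bond order of 1.32 and a C1-C6 bond order of 1.37, and beside them a C4-C7 bond order of 1.51 and a C6-C5 bond order of 1.45. C4-C5 stands at 40% of its change in bond order, and C3-C1 stands at 52% of its change in bond order. The two forming and breaking bonds have made 46% of their change in bond order on average. The blind forecast that the transition state would be central holds: this is a central transition state.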